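`CCO[C@@H:2]1[CH:4]=[N:7][CH2:9]1`

An ethoxy group sits on C2, and it is the only group on the molecule besides hydrogens. C2 also carries one hydrogen and is a stereocentre, with its hand drawn in `CCO[C@@H:2]1[CH:4]=[N:7][CH2:9]1`. Read along the ring from C2, the atoms run C4, N7, C9 and back to C2. So the neighbours of C2 in the ring are C4 and C9, and the ethoxy oxygen is its third heavy neighbour. C4 carries one hydrogen and is joined to N7 by a double bond. C9 is a methylene carbon, joined to N7 by a single bond. N7 itself carries neither a hydrogen nor a group. The ring as drawn has four atoms, three carbons and one nitrogen, and nothing is fused to it.

One molecule goes in and one comes out, with the same atoms, as `CCO[C@@H:2]1[CH:4]=[N:7][CH2:9]1>>CCO/[CH:2]=[CH:4]/[N:7]=[CH2:9]` shows. In this one step C2-C9 breaks and the ring opens, C2-C4 rises to a double bond, N7-C9 rises to a double bond, and C4-N7 drops to a single bond. As drawn, no hydrogen moves from one atom to another, and the ethyl part of the ethoxy group stays as it was.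

The product, `[CH2:9]=[N:7]/[CH:4]=[CH:2]/OCC`, is an open chain that runs C2, C4, N7, C9. The ethoxy group stays on C2, which keeps its one hydrogen and is now a doubly bonded carbon. C4 still has its hydrogen and stands between C2 and N7. C9 is now the methylene end of the chain, on the other side of N7. The stereocentre of the reactant is gone. In its place the product has a stereogenic double bond, with the ethoxy group and N7 drawn on opposite sides of it.

This reaction's class has a card, which rests on 34 reactions of our own computing; each is, as drawn, a four-electron ring opening of a 1-azetine, and has a path that joins its two ends; all of them are computed here along the path that forms the new stereogenic double bond in the (E) form, and start from a 2-phenyl-1-azetine with a group at position 4 or a 1-azetine with a group at position 3. At ωB97M-V/def2-TZVP//B3LYP-D3(BJ)/def2-SVP in the gas phase, all energies are electronic; a barrier counts from the minimum at the reactant end of the path. From 27.8 kcal/mol to 36.4 kcal/mol run the middle eight tenths of the card's barriers; the median of all is 33.6 kcal/mol. How far such an estimate carries, the members show: left out in turn and given the median of the others, they are missed by 2.9 kcal/mol on the mean; for 41% of them the estimate lies within two kcal/mol. Made without this reaction, the estimate is 33.8 kcal/mol. Its calculated barrier is 27.6 kcal/mol. Against the card's middle eight tenths this barrier lies under the span's lower end. The estimate came out 6.2 kcal/mol too high, a miss larger than the card's mean error of 2.9 kcal/mol. At the saddle point, for C2-C9 eight of ten of the card's reactions have 2.08 Å to 2.12 Å, the card estimates 2.10 Å, and the calculation gives 2.09 Å. Judged by how far the bond changes have come, the transition state is central.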